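Notes to self on this one; start with the groups. In `[H]/[N:2]=[N:5]/[C:10](C)=[N:3]/[H]` N2 carries a hydrogen and is double-bonded to N5, and N5 sits on C10. C10 bears a methyl group and a double bond to N3, which carries a hydrogen of its own. In `C[CH2:4][CH:6](C)[NH2:9]` C6 holds a methyl group, a hydrogen, the amino nitrogen N9 and an ethyl group whose methylene end is C4. The reaction as drawn: `[H]/[N:2]=[N:5]/[C:10](C)=[N:3]/[H].C[CH2:4][CH:6](C)[NH2:9]>>[H]/[N:9]=[CH:6]/C.C/[C:10](=[N:5]/[NH:2][CH2:4]C)[NH2:3]`.

Reading the bonds off that: H9-N3 forms and C4-N2 forms, while N9-H9 breaks and C6-C4 breaks. C6-N9 rises to a double bond, and so does C10-N5. N5-N2 drops to a single bond, and so does C10-N3. So the ethyl group passes from C6 to N2 in the same step that passes H9 from N9 to N3. The products are `[H]/N=C/C` and `CCN/N=C(/C)N`. At the saddle point the reacting atoms form a ring of eight atoms.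

The saddle point and the minima on both sides were optimised at B3LYP-D3(BJ)/def2-SVP in gas phase. Every other level here is a single point on those geometries. So, how high is the saddle point at the geometry's own level, what is the reaction energy, and what does each other level give for the same two quantities?

What follows is electronic energy at B3LYP-D3(BJ)/def2-SVP in the gas phase wherever nothing else is named, with each barrier counted from the separated molecules. The calculation finds a 56.9 kcal/mol barrier in electronic energy above the separated molecules at B3LYP-D3(BJ)/def2-SVP in the gas phase. The step as a whole carries a reaction energy of -15.0 kcal/mol in electronic energy between the separate, relaxed molecules of the two sides at B3LYP-D3(BJ)/def2-SVP in the gas phase.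

A first single point on those geometries gives a 65.2 kcal/mol barrier in electronic energy above the separated molecules at B3LYP/def2-SVP//B3LYP-D3(BJ)/def2-SVP in the gas phase. For the step as a whole there is a reaction energy of -16.0 kcal/mol in electronic energy between the separate, relaxed molecules of the two sides at B3LYP/def2-SVP//B3LYP-D3(BJ)/def2-SVP in the gas phase. Going from B3LYP-D3(BJ)/def2-SVP to B3LYP/def2-SVP//B3LYP-D3(BJ)/def2-SVP, in electronic energy in the gas phase, raises the barrier, counted from the separated molecules, by 8.3 kcal/mol.

Next on my list, the same saddle point comes out with a 70.2 kcal/mol barrier in electronic energy above the separated molecules at M06-2X/def2-TZVP//B3LYP-D3(BJ)/def2-SVP in the gas phase. The two sides of the step stand at a reaction energy of -13.6 kcal/mol in electronic energy between the separate, relaxed molecules of the two sides at M06-2X/def2-TZVP//B3LYP-D3(BJ)/def2-SVP in the gas phase. Going from B3LYP-D3(BJ)/def2-SVP to M06-2X/def2-TZVP//B3LYP-D3(BJ)/def2-SVP, in electronic energy in the gas phase, raises the barrier, counted from the separated molecules, by 13.3 kcal/mol.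

Last on my list, the saddle point has a 72.7 kcal/mol barrier in electronic energy above the separated molecules at ωB97M-V/def2-TZVP//B3LYP-D3(BJ)/def2-SVP in the gas phase. The step itself has a reaction energy of -12.4 kcal/mol in electronic energy between the separate, relaxed molecules of the two sides at ωB97M-V/def2-TZVP//B3LYP-D3(BJ)/def2-SVP in the gas phase. Going from B3LYP-D3(BJ)/def2-SVP to ωB97M-V/def2-TZVP//B3LYP-D3(BJ)/def2-SVP, in electronic energy in the gas phase, raises the barrier, counted from the separated molecules, by 15.8 kcal/mol.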